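Which groups sit on or next to the reacting atoms? The reaction as drawn is `C[S@@:2](=[O:7])[CH2:9][CH2:3]C(=O)C(F)(F)F>>C[S:2][OH:7].O=C(C(F)(F)F)[CH:3]=[CH2:9]`.

As drawn, from left to right, this step is a sulfoxide syn elimination.

The reactant `C[S@@:2](=[O:7])[CH2:9][CH2:3]C(=O)C(F)(F)F` is a ketone with a sulfoxide group in its chain. S2 is a stereocentre as drawn: it carries a methyl group, O7 and the methylene carbon C9. C9 is joined to C3, another methylene carbon. C3 carries H3 and a carbonyl group, and the carbon of that carbonyl bears a trifluoromethyl group.

Which bonds change between these atoms? H3-C3 breaks and H3-O7 forms: H3 passes from C3 to the sulfoxide oxygen O7. C9-S2 breaks in the same step, S2-O7 drops to a single bond, and C3-C9 rises to a double bond.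

What leaves the step? Two molecules do. One is `C[S:2][OH:7]`, with the methyl group and O7 on S2 and with the former H3 on O7. The other is `[CH2:9]=[CH:3]C(=O)C(F)(F)F`, a ketone with the trifluoromethyl group on one side of its carbonyl and a vinyl group on the other, with C9 as the methylene end.

As its zero a barrier has the reactant at its lowest located minimum; the geometries are those optimised in the gas phase, and a solvent model enters by single-point energies on them; all barriers rest on electronic energies from B3LYP-D3(BJ)/def2-SVP. This step's barrier stands at 13.3 kcal/mol in the gas phase and at 14.6 kcal/mol in a conductor-like polarizable continuum model of acetonitrile: the change of medium shifts the barrier by +1.3 kcal/mol. Looking at all 106 counted steps of this class, eight of ten shifts lie from +0.8 kcal/mol to +3.0 kcal/mol, around a median of +2.0 kcal/mol; this step belongs to those counted and lies within that span. If a further step of this class is in question, to get the barrier in the conductor-like model of acetonitrile, add 2.0 kcal/mol to the one in the gas phase; the margin that goes with the estimate is 1.2 kcal/mol, the span's greatest distance from the median; what the margin covers is the shift's spread among the counted steps, not a model's error; with 1.2 kcal/mol of margin on 2.0 kcal/mol, eight cases of ten share the sign of the shift, while its size runs from +0.8 kcal/mol to +3.0 kcal/mol. Carried out on this step, the rule gives 13.3 kcal/mol plus 2.0 kcal/mol, that is 15.3 kcal/mol; computed in the conductor-like model of acetonitrile, the barrier is 14.6 kcal/mol; the gap, 0.7 kcal/mol, lies inside the margin; the barrier in the gas phase, left as it is, lies 1.3 kcal/mol from the value computed in the conductor-like model of acetonitrile.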